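Both paths start from the same two molecules, `[CH2:2]=[S+:4][O-:6]` and `COC(=O)C[C:3]#[CH:1]`, and both end in a five-membered ring built from the atoms C1, C2, C3, S4 and O6. The sulfur-containing partner brings a chain of three atoms: the methylene carbon C2, the sulfur S4 and the oxygen O6. Its two ends, C2 and O6, are the atoms that take up new bonds. The other partner brings the triple bond between C3 and C1. These two carbons are distinct: C3 carries the side chain with the ester group, and C1 carries a hydrogen. Whichever way the partners meet, two new bonds form, and S4 stays between C2 and O6 in the ring. C2-S4 drops to a single bond, and the triple bond C3-C1 drops to a double bond. The formal charges on S4 and O6 are absent from either ring.

The fork lies in the orientation of the two partners. On the substituted carbon at carbon path, drawn as `[CH2:2]=[S+:4][O-:6].COC(=O)C[C:3]#[CH:1]>>COC(=O)C[C:3]1=[CH:1][O:6][S:4][CH2:2]1`, C2-C3 and O6-C1 form. The side chain then stands on the ring carbon joined to C2, and the ring carbon that bears hydrogen is joined to O6. On the substituted carbon at oxygen path, drawn as `[CH2:2]=[S+:4][O-:6].COC(=O)C[C:3]#[CH:1]>>COC(=O)C[C:3]1=[CH:1][CH2:2][S:4][O:6]1`, C2-C1 and O6-C3 form. Here the side chain stands on the ring carbon joined to O6. The bonds that change in the old molecules are thus common to both paths, and the new bonds differ in their partners.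

In comparing the two saddle points, by bond order is meant the Wiberg bond order in the IAO basis, by charge the IAO charge, at B3LYP-D3(BJ)/def2-SVP. Several questions are open. Where along each path does the transition state stand? How high is each barrier, and how far apart are the two? How evenly do the two new bonds develop on each path? And where does the charge sit?

In both transition states the reacting atoms form a ring of five atoms. As for their place on the path, the transition state is early in both paths. The two paths are about the same in the mean share of their change in bond order that the two forming bonds have made and the charge on C2, all at the transition state. What differs can be read atom by atom, beginning with the two carbons of the former triple bond. The calculation places C3 with a charge of -0.06 e at the transition state of the substituted carbon at carbon path, with C1 with a charge of -0.13 e beside it. The optimised structure of the other orientation has C1 with a charge of -0.23 e at the transition state of the substituted carbon at oxygen path and C3 with a charge of 0.06 e.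

The question of the barriers comes next. Turning to energies, the setting, unless another is named: electronic energy, ωB97M-V/def2-TZVP//B3LYP-D3(BJ)/def2-SVP, the gas phase, with a barrier measured from the separated molecules. From the common starting point of the two molecules, going from the substituted carbon at carbon path to the substituted carbon at oxygen path lowers the barrier in electronic energy above the separated molecules at ωB97M-V/def2-TZVP//B3LYP-D3(BJ)/def2-SVP in the gas phase by 2.7 kcal/mol, from 22.0 kcal/mol to 19.3 kcal/mol. The substituted carbon at oxygen path is favoured over the substituted carbon at carbon path, of the paths computed. The geometry calculation has barriers of its own to set beside these: the barrier in electronic energy above the separated molecules at B3LYP-D3(BJ)/def2-SVP in the gas phase on the substituted carbon at carbon path, 11.4 kcal/mol, is higher than that on the substituted carbon at oxygen path, 8.8 kcal/mol. For the two rings as products, the reaction energy in electronic energy between the separate, relaxed molecules of the two sides at ωB97M-V/def2-TZVP//B3LYP-D3(BJ)/def2-SVP in the gas phase on the substituted carbon at carbon path, -53.2 kcal/mol, is higher than that on the substituted carbon at oxygen path, -54.7 kcal/mol.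

The transition states themselves remain to be compared, one question at a time. How evenly have the two new bonds developed? The synchronicity at the transition state of the substituted carbon at oxygen path, 0.72, is smaller than that at the transition state of the substituted carbon at carbon path, 0.87. Which of C2-C1 and O6-C3 has come further in the orientation that places the substituted carbon at oxygen? At the transition state of the substituted carbon at oxygen path, C2-C1 is further along than O6-C3. The oxygen atom is the last site to compare, and in the calculation the charge on O6 at the transition state of the substituted carbon at carbon path, -0.70 e, is more positive than that at the transition state of the substituted carbon at oxygen path, -0.74 e. Does the charge on O6 at the transition state go along with the barrier here?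

In this pair the lower barrier in electronic energy above the separated molecules at ωB97M-V/def2-TZVP//B3LYP-D3(BJ)/def2-SVP in the gas phase goes with the more negative charge on O6 at the transition state.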